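The bond to be made in `Cc1cc(Cl)c[c:8]([N:5]=[N+:7]=[N-:1])[n:9]1>>Cc1cc(Cl)c[c:8]2[n:5][n:7][n:1][n:9]12` is N9-N1, and C8-N5 gains double-bond character. As drawn, from left to right, this step is an azide-tetrazole ring closure. The reactant is a pyridine with three substituents. N9 is the ring nitrogen: its two ring neighbours are C8 and the carbon bearing the methyl group, and it carries no substituent of its own. The chlorine stands on the ring carbon opposite N9. C8 bears the azide group, attached through N5 by a single bond. The chain runs from N5 through N7 to N1 with double bonds as drawn, a formal positive charge on N7 and a formal negative charge on the terminal atom N1, whose sole neighbour is N7. Four bonds separate N1 from N9 along the path through N7, N5 and C8. The formal charges are gone in the product, which holds a new five-membered ring of C8, N5, N7, N1 and N9, fused to the six-membered ring through C8 and N9; N9 now bears three ring bonds and N1 two nitrogen neighbours. On geometries from B3LYP-D3(BJ)/def2-SVP throughout: electronic energies in the gas phase, with barriers from the reactant at its lowest located minimum. From M06-2X/def2-TZVP to ωB97M-V/def2-TZVP this step's barrier goes from 23.3 kcal/mol to 19.8 kcal/mol: by -3.5 kcal/mol. In its class the 430 steps computed alike have a median move of -3.4 kcal/mol; between -3.6 kcal/mol and -2.9 kcal/mol fall eight of ten moves: this step lies inside that span. For a next step computed alike expect the barrier at ωB97M-V/def2-TZVP within 0.5 kcal/mol of its barrier at M06-2X/def2-TZVP plus the class's median: in eight of ten cases or more a counted step stayed within the allowance. If nothing is added, this step's barrier at M06-2X/def2-TZVP is 3.5 kcal/mol off the one at ωB97M-V/def2-TZVP; the class's median added gives a sum of 19.9 kcal/mol, 0.1 kcal/mol away: within the allowance. This step is not among the 430 steps counted.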